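Which bonds have to be made and broken in `C/[N:5]=[N+:3](\C)[N-:8]C(=O)CC#N.Cl[C:1]#[CH:2]>>C[N:5]1[N:3](C)[N:8](C(=O)CC#N)[CH:2]=[C:1]1Cl`?

N5-C1 and N8-C2 are the two bonds to be made, and no bond is broken outright. The step drawn here, read from left to right, is a 1,3-dipolar cycloaddition of an azimine to an alkyne. On the left stands the azimine, an open chain of three nitrogens. N5 carries a methyl group and is joined by a double bond to N3, which has the formal positive charge and a methyl group of its own. N3 is joined by a single bond to N8, which has the formal negative charge and carries an acyl group: a carbonyl carbon bonded to a methylene group that ends in a cyano group. Beside the azimine stands the alkyne, whose C1 carries a chlorine and whose C2 carries a hydrogen. On the right is one neutral molecule with a five-membered ring, running N5, N3, N8, C2, C1 and back to N5. In this ring N5-N3 drops to a single bond, and C1-C2, a triple bond on the left, is a double bond. C1, with its chlorine, is bonded to N5 and its methyl group; C2, with its hydrogen, is bonded to N8 and its acyl group.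

All energies are electronic energies in the gas phase; the geometries come from B3LYP-D3(BJ)/def2-SVP and stay the same at both levels; a reaction energy is the difference between the separate, relaxed molecules of the two sides. At B3LYP/def2-SVP this step's reaction energy is -60.6 kcal/mol; at B3LYP-D3(BJ)/def2-SVP it is -66.9 kcal/mol: the reaction energy shifts by -6.3 kcal/mol. Among the 413 steps counted for this class, the median shift is -8.1 kcal/mol, with eight of ten between -9.8 kcal/mol and -6.8 kcal/mol; among those counted, this step lies over that span. As to a further step of the class, the class's rule gives that step's reaction energy at B3LYP-D3(BJ)/def2-SVP as the one at B3LYP/def2-SVP less 8.1 kcal/mol; 1.7 kcal/mol is the margin, that span's farthest reach from its median; what the margin covers is the shift's spread among the counted steps, not the error of either level. For this step the rule yields -60.6 kcal/mol less 8.1 kcal/mol, that is -68.7 kcal/mol; the calculation at B3LYP-D3(BJ)/def2-SVP has -66.9 kcal/mol, 1.8 kcal/mol away, outside the margin.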